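Which groups sit on or next to the reacting atoms of `C[Se@@:5](=[O:2])[CH:3]1CC(C(F)F)(C(F)F)[CH2:6]1>>C[Se:5][OH:2].FC(F)C1(C(F)F)C[CH:3]=[CH:6]1`? C3 is a carbon of the four-membered ring of the reactant, and it bears the selenium atom Se5, which also carries a methyl group and the doubly bonded oxygen O2. One ring neighbour of C3 is C6, a methylene carbon that holds H6. The other ring neighbour of C6 is a quaternary carbon bearing two difluoromethyl groups.

As drawn, from left to right, this step is a selenoxide syn elimination.

Which bonds change between these atoms? H6-C6 breaks and H6-O2 forms, with the hydrogen passing from carbon to oxygen. C3-Se5 breaks in the same step. Se5-O2 drops to a single bond, and C6-C3 rises to a double bond. At the saddle point, the reacting atoms form a ring of five atoms.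

What comes apart at the end? Two molecules leave: `C[Se:5][OH:2]`, where Se5 now bears a hydroxyl group, and the cyclobutene `FC(F)C1(C(F)F)[CH:6]=[CH:3]C1`, where C3 and C6 each now bear one hydrogen.

Gas phase, electronic energies, barriers from the reactant at its lowest located minimum; the geometries come from B3LYP-D3(BJ)/def2-SVP. This step's barrier is 21.7 kcal/mol at B3LYP-D3(BJ)/def2-SVP and 29.7 kcal/mol at ωB97M-V/def2-TZVP: it moves by +8.0 kcal/mol. In its class 151 steps are computed alike, median move +7.8 kcal/mol; the middle eight tenths reach from +6.2 kcal/mol to +9.4 kcal/mol: this step lies inside that span. A next step of this class computed alike: its barrier at B3LYP-D3(BJ)/def2-SVP plus the class's median, give or take 1.6 kcal/mol, is what to expect at ωB97M-V/def2-TZVP: it held in eight of ten or more of these steps. With no median added, this step's two barriers, 21.7 kcal/mol and 29.7 kcal/mol, are 8.0 kcal/mol apart; the class's median added gives a sum of 29.5 kcal/mol, 0.2 kcal/mol away: within the allowance. None of the 151 steps counted is this step.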